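`C[C@H]1C[O:4][C@@H:8]([CH3:6])[O:5]1`

Let me list the bonds. O4-C6 forms. C8-C6 breaks. O4-C8 breaks. Those are all the bonds that form or break as drawn, and I write the step down as `C[C@H]1C[O:4][C@@H:8]([CH3:6])[O:5]1>>C[C@@H](C[O:4][CH3:6])[O+:5]=[CH-:8]`.

I start from `[CH3:6][C@@H:8]1[O:4]C[C@H](C)[O:5]1`. It is a ring of five atoms with two oxygens, O4 and O5, both bonded to C8. C8 also carries the methyl carbon C6. In the product `[CH-:8]=[O+:5][C@@H](C)C[O:4][CH3:6]` the ring is open. The methyl carbon C6 now sits on O4, which makes a methyl ether at that end of the chain. C8 keeps only O5 and one hydrogen. It is drawn with a formal negative charge, and O5 with a formal positive one. C8-O5 rises to a double bond in the drawing.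

So the methyl group moves from C8 to its neighbour O4. The three reacting atoms are O4, C6 and C8. At the saddle point they form a ring of three atoms.

What is open? How high is the climb for this methyl shift? How does the number move when I keep the structures and change the level? I commit to a convention before I read any energy: the level is B3LYP-D3(BJ)/def2-SVP in the gas phase and the energies are given in electronic energy, unless something else is named; a barrier is counted from the minimum at the reactant end of the path.

Now the barriers. For the climb to the saddle point the calculation gives a 124.2 kcal/mol barrier in electronic energy above the minimum at the reactant end of the path at B3LYP-D3(BJ)/def2-SVP in the gas phase. Next level, where the calculation gives a 127.0 kcal/mol barrier in electronic energy above the minimum at the reactant end of the path at M06-2X/def2-TZVP//B3LYP-D3(BJ)/def2-SVP in the gas phase. Third level, where it gives a 125.3 kcal/mol barrier in electronic energy above the minimum at the reactant end of the path at ωB97M-V/def2-TZVP//B3LYP-D3(BJ)/def2-SVP in the gas phase.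

Now the reaction energies, same order of levels. The calculation gives a reaction energy of 78.3 kcal/mol in electronic energy between the minima at the two ends of the path at B3LYP-D3(BJ)/def2-SVP in the gas phase. Then it gives a reaction energy of 78.6 kcal/mol in electronic energy between the minima at the two ends of the path at M06-2X/def2-TZVP//B3LYP-D3(BJ)/def2-SVP in the gas phase. Then it gives a reaction energy of 78.5 kcal/mol in electronic energy between the minima at the two ends of the path at ωB97M-V/def2-TZVP//B3LYP-D3(BJ)/def2-SVP in the gas phase.

Finally the shifts of the barrier against the level of the geometry. By the calculation, going from B3LYP-D3(BJ)/def2-SVP to M06-2X/def2-TZVP//B3LYP-D3(BJ)/def2-SVP, in electronic energy in the gas phase, raises the barrier, counted from the minimum at the reactant end of the path, by 2.8 kcal/mol. By the same calculation, going from B3LYP-D3(BJ)/def2-SVP to ωB97M-V/def2-TZVP//B3LYP-D3(BJ)/def2-SVP, in electronic energy in the gas phase, raises the barrier, counted from the minimum at the reactant end of the path, by 1.1 kcal/mol.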